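Question: for the cycloaddition `F/[CH:3]=[CH:2]/[CH:9]=[CH2:6].COC(=O)[C:7](F)=[CH2:4]>>COC(=O)[C@@:7]1(F)[CH2:6][CH:9]=[CH:2][C@H:3](F)[CH2:4]1`, how high is the barrier, and how does the number depend on the level at which it is evaluated?

Answer. Begin with the groups on the reacting atoms. In the diene `F/[CH:3]=[CH:2]/[CH:9]=[CH2:6]`, C3 carries a fluorine and a hydrogen, while C6 at the other end of the chain is a plain methylene carbon; C2 and C9 in between each bear one hydrogen. In the alkene `COC(=O)[C:7](F)=[CH2:4]`, C7 carries both a fluorine and the methyl ester group, and C4 is a methylene end. The product `COC(=O)[C@@:7]1(F)[CH2:6][CH:9]=[CH:2][C@H:3](F)[CH2:4]1` tells which ends meet. C6-C7 forms and C3-C4 forms, so the unsubstituted end of the diene is joined to the carbon bearing fluorine and ester. C6-C9 drops to a single bond, C2-C3 drops to a single bond and C7-C4 drops to a single bond, while C9-C2 rises to a double bond. The result is a cyclohexene with stereocentres at C7 and C3.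

At the saddle point the reacting atoms form a ring of six atoms, with the diene s-cis and the approach exo. How high does this saddle point lie, and what does the ring closure give back? An energy needs its convention: the level is B3LYP-D3(BJ)/def2-SVP in the gas phase and the energies are given in electronic energy, unless something else is named; a barrier is counted from the separated molecules. For the geometry's own level the computation yields a 12.3 kcal/mol barrier in electronic energy above the separated molecules at B3LYP-D3(BJ)/def2-SVP in the gas phase. The product side comes out with a -47.0 kcal/mol reaction energy in electronic energy between the separate, relaxed molecules of the two sides at B3LYP-D3(BJ)/def2-SVP in the gas phase.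

What do single points at other levels make of the same optimised structures? Keeping the functional name and exchanging the basis set, going from B3LYP-D3(BJ)/def2-SVP to B3LYP-D3(BJ)/6-31G(d)//B3LYP-D3(BJ)/def2-SVP, in electronic energy in the gas phase, moves the barrier, counted from the separated molecules, by 0.1 kcal/mol, which counts as about the same. With the triple-zeta basis set, going from B3LYP-D3(BJ)/def2-SVP to B3LYP-D3(BJ)/def2-TZVP//B3LYP-D3(BJ)/def2-SVP, in electronic energy in the gas phase, raises the barrier, counted from the separated molecules, by 3.8 kcal/mol. The reaction energy there appears as a -40.1 kcal/mol reaction energy in electronic energy between the separate, relaxed molecules of the two sides at B3LYP-D3(BJ)/def2-TZVP//B3LYP-D3(BJ)/def2-SVP in the gas phase. Next in line, going from B3LYP-D3(BJ)/def2-SVP to PBE0-D3(BJ)/def2-TZVP//B3LYP-D3(BJ)/def2-SVP, in electronic energy in the gas phase, raises the barrier, counted from the separated molecules, by 1.1 kcal/mol. For the two range-separated levels, going from B3LYP-D3(BJ)/def2-SVP to ωB97M-V/def2-TZVP//B3LYP-D3(BJ)/def2-SVP, in electronic energy in the gas phase, raises the barrier, counted from the separated molecules, by 6.4 kcal/mol, and going from B3LYP-D3(BJ)/def2-SVP to ωB97X-D/def2-TZVP//B3LYP-D3(BJ)/def2-SVP, in electronic energy in the gas phase, raises the barrier, counted from the separated molecules, by 7.9 kcal/mol. Set side by side, with the saddle point and the minima on both sides kept as optimised at B3LYP-D3(BJ)/def2-SVP, the barrier in electronic energy above the separated molecules in the gas phase comes to 12.3 kcal/mol at B3LYP-D3(BJ)/def2-SVP, 12.2 kcal/mol at B3LYP-D3(BJ)/6-31G(d), 16.2 kcal/mol at B3LYP-D3(BJ)/def2-TZVP, 13.4 kcal/mol at PBE0-D3(BJ)/def2-TZVP, 18.7 kcal/mol at ωB97M-V/def2-TZVP and 20.2 kcal/mol at ωB97X-D/def2-TZVP. Outside that comparison, ωB97M-V/def2-TZVP, which benchmarks usually find more accurate, gives this step a reaction energy of -49.5 kcal/mol on the same geometries.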